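`C[C:6]#[N+:7][CH-:8][C:5](C1CCCC1)=[CH2:3]`

Start at the two ends of the chain. C6 carries a methyl group and is triple-bonded to N7, which has the formal plus charge. Next to N7 sits C8, with one hydrogen and the formal minus charge. C8 is bonded to C5, which carries the cyclopentyl group and is double-bonded to the methylene carbon C3. The reaction as drawn is `C[C:6]#[N+:7][CH-:8][C:5](C1CCCC1)=[CH2:3]>>C[C:6]1=[N:7][CH:8]=[C:5](C2CCCC2)[CH2:3]1`. As drawn, from left to right, this step is a 1,5-electrocyclisation of a C-vinyl nitrile ylide. The new bond is C6-C3. C8-C5 rises to a double bond, C5-C3 drops to a single bond, and C6-N7 goes from triple to double in the drawing. The drawn product holds a five-membered ring and carries no formal charges.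

How high is the climb to the saddle point? And when somebody quotes "the barrier" for this step, which number do they mean? One saddle point can carry several figures, all correct, so the kind of energy and the starting point both need naming.

For the base figure, energies are given in electronic energy at ωB97M-V/def2-TZVP//B3LYP-D3(BJ)/def2-SVP in the gas phase, unless something else is named, and a barrier is counted from the reactant at its lowest located minimum. On that basis the calculation finds an 11.5 kcal/mol barrier in electronic energy above the reactant at its lowest located minimum at ωB97M-V/def2-TZVP//B3LYP-D3(BJ)/def2-SVP in the gas phase. The next rung of the ladder is a 10.8 kcal/mol barrier in electronic energy with zero-point energy above the reactant at its lowest located minimum at ωB97M-V/def2-TZVP//B3LYP-D3(BJ)/def2-SVP in the gas phase. Then comes a 10.4 kcal/mol barrier in enthalpy above the reactant at its lowest located minimum at ωB97M-V/def2-TZVP//B3LYP-D3(BJ)/def2-SVP in the gas phase. Going from electronic energy to enthalpy at B3LYP-D3(BJ)/def2-SVP in the gas phase lowers the barrier, counted from the reactant at its lowest located minimum, by 1.1 kcal/mol.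

What a rate equation takes is the work needed to bring the reactant up to the transition state at a given temperature, with the heat term and the disorder term both counted. For this step the calculation has it as an 11.0 kcal/mol barrier in free energy (harmonic, 1 atm) above the reactant at its lowest located minimum at ωB97M-V/def2-TZVP//B3LYP-D3(BJ)/def2-SVP in the gas phase. Going from electronic energy to free energy (harmonic, 1 atm) at B3LYP-D3(BJ)/def2-SVP in the gas phase moves the barrier, counted from the reactant at its lowest located minimum, by 0.5 kcal/mol, which counts as about the same. Handling the low vibrations another way gives an 11.2 kcal/mol barrier in free energy (low modes after Grimme, 1 atm) above the reactant at its lowest located minimum at ωB97M-V/def2-TZVP//B3LYP-D3(BJ)/def2-SVP in the gas phase. Switching the standard state brings an 11.0 kcal/mol barrier in free energy (harmonic, 1 M) above the reactant at its lowest located minimum at ωB97M-V/def2-TZVP//B3LYP-D3(BJ)/def2-SVP in the gas phase. The other treatment of the low vibrations then has an 11.2 kcal/mol barrier in free energy (low modes after Grimme, 1 M) above the reactant at its lowest located minimum at ωB97M-V/def2-TZVP//B3LYP-D3(BJ)/def2-SVP in the gas phase.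

Where does the count begin? The minimum at the reactant end of the path is a starting point of its own, and from there the calculation places the saddle point at a 10.0 kcal/mol barrier in electronic energy above the minimum at the reactant end of the path at ωB97M-V/def2-TZVP//B3LYP-D3(BJ)/def2-SVP in the gas phase.

Where does the step lead? It has a reaction energy in electronic energy between the minima at the two ends of the path at B3LYP-D3(BJ)/def2-SVP in the gas phase that comes to -42.9 kcal/mol. It also has a reaction energy in electronic energy between the minima at the two ends of the path at ωB97M-V/def2-TZVP//B3LYP-D3(BJ)/def2-SVP in the gas phase that comes to -51.4 kcal/mol.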